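`Brc1ccc([C:4](c2ccc(Br)cc2)=[O+:2][O-:7])cc1.[OH2:1]>>Brc1ccc([C:4](c2ccc(Br)cc2)([O:2][OH:7])[OH:1])cc1`

`Fc1cccc([C:4](c2cccc(F)c2)=[O+:2][O-:7])c1.[OH2:1]>>Fc1cccc([C:4](c2cccc(F)c2)([O:2][OH:7])[OH:1])c1`

The pair shown is made of two reactions of a single class: from left to right as drawn, an addition of the O-H bond of a single water or alcohol molecule across a carbonyl oxide, computed in the gas phase each time.

The single change between the two structures is the aryl group on C4: the 4-bromophenyl member carries two 4-bromophenyl groups there, the 3-fluorophenyl member two 3-fluorophenyl groups. The rest of the drawing is common to both reactions, and I tell it once. On the left-hand side stand two separate molecules: the carbonyl oxide and one water. In the carbonyl oxide, C4 is double-bonded to O2, O2 carries a formal plus charge, and O2 is singly bonded to O7, which carries a formal minus charge. The water brings O1 with H1 on it. On the right-hand side stands one neutral molecule, in which C4 is a saturated carbon bearing a hydroxyl group through O1 and a peroxide chain through O2, and that chain ends in O7 with the former H1 on it. Two bonds are new: C4-O1 forms, and O7-H1 forms. O1-H1 breaks. C4-O2 drops to a single bond, and both formal charges are gone. Each aryl group is bound directly to C4, an atom whose bonds change, on the left-hand side and on the right-hand side alike. The halogen stands away from that carbon, out on the ring. In the 4-bromophenyl member, bromine sits on the ring carbon opposite the one bound to C4. In the 3-fluorophenyl member, fluorine sits on a ring carbon with one ring carbon between it and the one bound to C4.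

The structures of reactants and products were optimised once, at B3LYP-D3(BJ)/def2-SVP, and both levels use them; gas phase and electronic energy are common to the four reaction energies; one definition serves both members: right-hand side less left-hand side, taken between the separate, relaxed molecules of the two sides; lower means further towards the negative; at 1.0 kcal/mol or less apart, two reaction energies are too close to call.

The reaction energies at B3LYP-D3(BJ)/def2-SVP are -40.5 kcal/mol (the 4-bromophenyl member) and -41.6 kcal/mol (the 3-fluorophenyl member), so that the 3-fluorophenyl member lies 1.1 kcal/mol lower.

At ωB97M-V/def2-TZVP the 4-bromophenyl member shows a reaction energy of -43.1 kcal/mol, the 3-fluorophenyl member one of -43.8 kcal/mol; neither is named as the lower, since 0.7 kcal/mol is too close to call.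

On paper, the 3-fluorophenyl member's reaction forwards and the 4-bromophenyl member's backwards add up to an exchange, whose energy is the 3-fluorophenyl member's reaction energy less the 4-bromophenyl member's.

As the level changes, the 4-bromophenyl member's reaction energy shifts by -2.6 kcal/mol, the 3-fluorophenyl member's by -2.2 kcal/mol; the difference reads -1.1 kcal/mol at B3LYP-D3(BJ)/def2-SVP and -0.7 kcal/mol at ωB97M-V/def2-TZVP and so changes by 0.4 kcal/mol.

For 132 pairs from 95 reactions of the class, the median shift of a reaction energy is 1.4 kcal/mol in size, the median change of a difference 1.2 kcal/mol; eight in ten differences change by 1.9 kcal/mol or less; ranking is possible at B3LYP-D3(BJ)/def2-SVP for 87 pairs: at ωB97M-V/def2-TZVP the ranking comes out the same in 73, opposite in 1, too close to call in 13; this pair was itself counted.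

For a pair of the class that was not counted, the difference at B3LYP-D3(BJ)/def2-SVP is kept as the estimate at ωB97M-V/def2-TZVP, with 1.9 kcal/mol either way covering eight cases out of ten; of the 87 ranked pairs the ranking survives in 73; one reaction energy alone shifts by 1.4 kcal/mol in the median, more than the 1.2 kcal/mol of a difference but short of double; the counts compare one setting with the other and give no verdict on either level.

This pair's own difference changes by 0.4 kcal/mol between the two settings, within the rule's 1.9 kcal/mol; and a ranking is possible at B3LYP-D3(BJ)/def2-SVP (the 3-fluorophenyl member lower) but not at ωB97M-V/def2-TZVP.

How often such an estimate holds was counted on some computed cases of the class; for further cases it may hold less often.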